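The two furans are `CO[c:7]1o[cH:6][cH:4][cH:5]1` and `CS[c:7]1o[cH:6][cH:4][cH:5]1`, and the partner of both is the aldehyde `FC(F)C[CH:1]=[O:3]`. C7 carries the methoxy group in the one furan and the methylthio group in the other, and it stands between the ring oxygen and C5. C6, on the other side of the ring oxygen, carries a hydrogen. C1 is the carbonyl carbon: it holds O3 and bears a difluoroethyl chain.

What happens to these atoms? The reaction as drawn for the methoxy member is `CO[c:7]1o[cH:6][cH:4][cH:5]1.FC(F)C[CH:1]=[O:3]>>CO[C@:7]12O[C@H:6]([CH:4]=[CH:5]1)[C@H:1](CC(F)F)[O:3]2`. Two bonds form, C6-C1 and C7-O3. The varied group stands on C7, an atom that gains a bond. C4-C5 rises to a double bond, and C1-O3 drops to a single bond. The transition state is endo in both members, with the reacting atoms in a ring of six atoms.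

What would one expect from the structures? The forecaster reasoned that C6-C1 would run ahead of C7-O3 and that positive charge would gather on C7. It reasoned that oxygen would carry that charge well through its good overlap with carbon. Sulfur was expected to overlap less well and to give weaker support. The forecaster expected its higher-lying lone pair to make up part of that. The forecaster concluded that the methoxy member would have the lower barrier, and it guessed a figure for the gap.

Unless something else is named, an energy here is an electronic energy at ωB97M-V/def2-TZVP on geometries from B3LYP-D3(BJ)/def2-SVP in the gas phase and a barrier is counted from the separated molecules. The blind forecast that the methoxy member would have the lower barrier holds: the barrier in electronic energy above the separated molecules at ωB97M-V/def2-TZVP//B3LYP-D3(BJ)/def2-SVP in the gas phase for the methoxy member, 12.7 kcal/mol, is lower than that for the methylthio member, 18.5 kcal/mol. On the size of the gap, the blind forecast of 2.0 kcal/mol for the gap by which the methoxy member would lie below the other, both barriers taken in electronic energy above the separated molecules at ωB97M-V/def2-TZVP//B3LYP-D3(BJ)/def2-SVP in the gas phase, came out 3.8 kcal/mol too small. Going from the methoxy group to the methylthio group on C7, the barrier in electronic energy above the separated molecules at ωB97M-V/def2-TZVP//B3LYP-D3(BJ)/def2-SVP in the gas phase of the methylthio member lies 5.8 kcal/mol above that of the methoxy member.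

What do the two transition states look like? Bond orders are Wiberg bond orders in the IAO basis and charges are IAO charges, at B3LYP-D3(BJ)/def2-SVP.

How far has C7-O3, the bond at the carbon that carries the group, come in each? In the calculation, the share of its change in bond order that C7-O3 has made at the transition state of the methylthio member, 32%, is larger than that at the transition state of the methoxy member, 26%.

And C6-C1, the bond at the other carbon beside the ring oxygen? The share of its change in bond order that C6-C1 has made at the transition state of the methylthio member, 71%, is larger than that at the transition state of the methoxy member, 65%. Within each member, at the transition state of the methoxy member, C7-O3 is less advanced than C6-C1, and at the transition state of the methylthio member, C7-O3 is less advanced than C6-C1. Along the path, the transition state is central in both members.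

What charge sits on the reacting atoms? The charge on C7 at the transition state of the methoxy member, 0.49 e, is more positive than that at the transition state of the methylthio member, 0.17 e. The two members are about the same in the charge on C6, the charge on C1 and the charge on O3, all at the transition state.

Where does each step end? The products are `CO[C@@:7]12[CH:5]=[CH:4][C@@H:6](O1)[C@H:1](CC(F)F)[O:3]2` and `CS[C@:7]12[CH:5]=[CH:4][C@H:6](O1)[C@@H:1](CC(F)F)[O:3]2`, in which C7 is bonded to the ring oxygen, O3, C5 and its group. For these two, the reaction energy in electronic energy between the separate, relaxed molecules of the two sides at ωB97M-V/def2-TZVP//B3LYP-D3(BJ)/def2-SVP in the gas phase for the methylthio member, -1.4 kcal/mol, is higher than that for the methoxy member, -8.2 kcal/mol.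

For the level that supplied the geometries, the barrier in electronic energy above the separated molecules at B3LYP-D3(BJ)/def2-SVP in the gas phase for the methoxy member, 10.4 kcal/mol, is lower than that for the methylthio member, 16.0 kcal/mol.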